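`COC(=O)O[C:9]1=[CH:3][CH:5]=[CH:4][C@:2]1(C)[C:6](=O)OC`

Read the drawing first. The starting molecule is a five-membered carbon ring with two double bonds, and one ring carbon, C2, is a quaternary stereocentre: it carries a methyl group and a methyl ester, whose carbonyl carbon is C6. On one side of C2 stands C9, which carries a methyl carbonate group through an oxygen and is doubly bonded to C3. On the other side stands C4, a ring carbon with one hydrogen, doubly bonded to C5. C3 and C5 each carry one hydrogen and are joined by a single bond. As drawn, the reaction is `COC(=O)O[C:9]1=[CH:3][CH:5]=[CH:4][C@:2]1(C)[C:6](=O)OC>>COC(=O)O[C:9]1=[C:2](C)[C@@H:4]([C:6](=O)OC)[CH:5]=[CH:3]1`. The step drawn here, read from left to right, is a [1,5]-sigmatropic shift of an acyl group around a cyclopentadiene ring. The bond that breaks is C6-C2, between the ester carbon and the ring carbon with the methyl group. The bond that forms is C6-C4, between that same ester carbon and the neighbouring ring carbon, the one with the hydrogen. The ester group keeps its carbonyl oxygen and its methoxy group. Four ring bonds change order: C2-C9 rises to a double bond, C5-C3 rises to a double bond, C4-C5 drops to a single bond and C3-C9 drops to a single bond. What is new in the product: C4 is now the saturated ring carbon and the stereocentre, bearing its hydrogen and the ester, while C2 bears the methyl group on a double bond shared with C9, which keeps the carbonate. Electronic energies in the gas phase, barriers from the reactant at its lowest located minimum; both levels on geometries from B3LYP-D3(BJ)/def2-SVP. This step's barrier reads 29.3 kcal/mol at B3LYP-D3(BJ)/def2-SVP and 30.4 kcal/mol at B3LYP-D3(BJ)/def2-TZVP, a move by +1.1 kcal/mol. For that change the class's median is +0.3 kcal/mol over 60 steps computed alike; eight of ten lie between -0.4 kcal/mol and +1.1 kcal/mol; this step lies at the upper edge of that span. A small median move, +0.3 kcal/mol: on a next step of this class computed alike allow for 0.8 kcal/mol around the barrier at B3LYP-D3(BJ)/def2-SVP with the median added: so near the sum came to the barrier at B3LYP-D3(BJ)/def2-TZVP in eight of ten or more of these steps. For this step too the sum came within the allowance: 29.6 kcal/mol, 0.8 kcal/mol from its barrier at B3LYP-D3(BJ)/def2-TZVP.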